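On the drawing `O=C1CC[N+:2](=[CH2:1])[N-:7]1.C[C:5]#[C:6]c1cccc(F)c1>>C[C:5]1=[C:6](c2cccc(F)c2)[CH2:1][N:2]2CCC(=O)[N:7]21`, C1 is a methylene end double-bonded to N2, N7 has the carbonyl group right next to it, C5 carries a methyl group and C6 carries a phenyl ring with fluorine meta to the alkyne. As drawn, from left to right, this step is a 1,3-dipolar cycloaddition of an azomethine imine to an alkyne. The azomethine imine `[CH2:1]=[N+:2]1CCC(=O)[N-:7]1` is built on a five-membered ring of N2, N7, the carbonyl carbon and two methylene carbons. N2 bears the formal positive charge, N7 bears the formal negative charge, and the two nitrogens are bonded to each other. The alkyne `C[C:5]#[C:6]c1cccc(F)c1` joins C5 and C6 by a triple bond. Two bonds form. C1-C6 joins the methylene end to the alkyne carbon that bears the aryl group, and N7-C5 joins the negatively charged nitrogen to the alkyne carbon that bears the methyl group. C1-N2 drops to a single bond. C5-C6 is a double bond in the product `C[C:5]1=[C:6](c2cccc(F)c2)[CH2:1][N:2]2CCC(=O)[N:7]12`, which has no formal charges. In this product, C1, N2, N7, C5 and C6 make up a new five-membered ring, and that ring shares the bond between the two nitrogens with the ring holding the carbonyl group. N2 has three single bonds, to C1, to N7 and to a ring methylene carbon. N7 also has three single bonds, to N2, to C5 and to the carbonyl carbon. Every barrier here is an electronic energy at B3LYP-D3(BJ)/def2-SVP; the zero of every barrier is the separated molecules; every structure stays as optimised in the gas phase; a solvent model changes the energy alone. In a conductor-like polarizable continuum model of acetonitrile this step's barrier is 12.0 kcal/mol; in the SMD (solvation model based on density) continuum model of acetonitrile it is 11.8 kcal/mol: a change of -0.2 kcal/mol. With 207 steps of this class counted, the median of the shifts is -0.7 kcal/mol, and -1.3 kcal/mol to -0.3 kcal/mol is the span of eight in ten; this step is one of the counted; it lies above that span. If a further step of this class is in question, the estimate of the barrier in the SMD model of acetonitrile is the value in the conductor-like model of acetonitrile less 0.7 kcal/mol, the margin being 0.6 kcal/mol, the farthest that the span runs from its median; what the margin covers is the shift's spread among the counted steps, not a model's error; with 0.6 kcal/mol of margin on 0.7 kcal/mol, eight cases of ten share the sign of the shift, while its size runs from -1.3 kcal/mol to -0.3 kcal/mol. Carried out on this step, the rule gives 12.0 kcal/mol less 0.7 kcal/mol, that is 11.3 kcal/mol, and the calculation in the SMD model of acetonitrile has 11.8 kcal/mol, so that 0.5 kcal/mol lies between the two, inside the margin; had nothing been taken off, only 0.2 kcal/mol would lie between the two: this step is served better without the rule; a step past the span's end nearer the median may still be inside the margin, which goes by the longer side.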